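`F[C:6]([CH:2]=[CH2:5])=[CH2:3].O=[N+]([O-])[CH:8]=[CH2:9]`

Two new bonds have to be made here: C5-C8 forms and C3-C9 forms. The diene `F[C:6]([CH:2]=[CH2:5])=[CH2:3]` carries fluorine on C6, and its partner `O=[N+]([O-])[CH:8]=[CH2:9]` carries the nitro group on C8. Within the diene, C5-C2 drops to a single bond and C6-C3 drops to a single bond, while C2-C6 rises to a double bond. In the nitroalkene, C8-C9 drops to a single bond. The product `O=[N+]([O-])[C@@H:8]1[CH2:5][CH:2]=[C:6](F)[CH2:3][CH2:9]1` is a cyclohexene. At the saddle point the reacting atoms form a ring of six, in the endo arrangement.

How high is the climb to that saddle point? And which number does a chemist mean when asking for the barrier? A convention comes before any number: what follows is electronic energy at ωB97M-V/def2-TZVP on geometries from B3LYP-D3(BJ)/def2-SVP in the gas phase wherever nothing else is named, with each barrier counted from the separated molecules. On that footing the calculation gives a 16.2 kcal/mol barrier in electronic energy above the separated molecules at ωB97M-V/def2-TZVP//B3LYP-D3(BJ)/def2-SVP in the gas phase.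

What happens as the kind of energy changes? With the vibrations taken in at their ground level, the same saddle point shows an 18.1 kcal/mol barrier in electronic energy with zero-point energy above the separated molecules at ωB97M-V/def2-TZVP//B3LYP-D3(BJ)/def2-SVP in the gas phase. The enthalpy of activation is the heat content of the transition state minus that of the starting molecules, thermal energy included. Here it comes out as a 17.2 kcal/mol barrier in enthalpy above the separated molecules at ωB97M-V/def2-TZVP//B3LYP-D3(BJ)/def2-SVP in the gas phase. The step to free energy is next: going from electronic energy to free energy (harmonic, 1 atm) at B3LYP-D3(BJ)/def2-SVP in the gas phase raises the barrier, counted from the separated molecules, by 15.1 kcal/mol. The computed result is a 31.3 kcal/mol barrier in free energy (harmonic, 1 atm) above the separated molecules at ωB97M-V/def2-TZVP//B3LYP-D3(BJ)/def2-SVP in the gas phase. Treating the soft vibrations differently leads to a 31.6 kcal/mol barrier in free energy (low modes after Grimme, 1 atm) above the separated molecules at ωB97M-V/def2-TZVP//B3LYP-D3(BJ)/def2-SVP in the gas phase. Changing the standard state as well leaves a 29.7 kcal/mol barrier in free energy (low modes after Grimme, 1 M) above the separated molecules at ωB97M-V/def2-TZVP//B3LYP-D3(BJ)/def2-SVP in the gas phase.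

What do other methods make of the same geometries? Side by side, with the saddle point and the minima on both sides kept as optimised at B3LYP-D3(BJ)/def2-SVP, the barrier in electronic energy above the separated molecules in the gas phase comes to 8.9 kcal/mol at B3LYP-D3(BJ)/def2-SVP, 12.8 kcal/mol at B3LYP-D3(BJ)/def2-TZVP, 16.5 kcal/mol at ωB97X-D/def2-TZVP and 16.2 kcal/mol at ωB97M-V/def2-TZVP. Against the method that produced the geometry, in electronic energy in the gas phase, the change from B3LYP-D3(BJ)/def2-SVP to B3LYP-D3(BJ)/def2-TZVP//B3LYP-D3(BJ)/def2-SVP raises the barrier, counted from the separated molecules, by 3.9 kcal/mol. Likewise, in electronic energy in the gas phase, the change from B3LYP-D3(BJ)/def2-SVP to ωB97X-D/def2-TZVP//B3LYP-D3(BJ)/def2-SVP raises the barrier, counted from the separated molecules, by 7.7 kcal/mol.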